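`[CH2:9]=[N+:2]=[N-:7].CS[C:4](C)=[CH2:8]>>CS[C@@:4]1(C)[N:7]=[N:2][CH2:9][CH2:8]1`

`[CH2:9]=[N+:2]=[N-:7].C[C:4]([N+](=O)[O-])=[CH2:8]>>C[C@@:4]1([N+](=O)[O-])[N:7]=[N:2][CH2:9][CH2:8]1`

Taken from left to right as drawn, the one reaction is a 1,3-dipolar cycloaddition of a diazo compound to an alkene and so is the other.

The single change between the two structures is the group on C4: a methylthio group in the methylthio member, a nitro group in the nitro member. On the left-hand side of each reaction stand two molecules: the diazo compound, in which N2 links C9 to N7, and an alkene with its double bond between C8 and C4, where C4 bears a methyl group and the changed group. On the right-hand side stands one molecule, a five-membered ring of C4, N7, N2, C9 and C8. In both members the right-hand side has two bonds that the left-hand side lacks, C9-C8 and N7-C4. C9-N2 and C8-C4 each drop to a single bond. The formal charges on N2 and N7 are gone. On each side the changed group stands directly on C4, an atom whose bonds change.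

Two reaction energies within 1.0 kcal/mol of each other are too close to call; otherwise the more negative one is named as the lower; the same structures, those optimised in the gas phase, are used in both media; the reaction energies compared are electronic ones, from the single level B3LYP-D3(BJ)/def2-SVP; either member's reaction energy is a difference between the separate, relaxed molecules of the two sides: right-hand side less left-hand side. Taken in the gas phase, the reaction energy is -35.1 kcal/mol in the methylthio member's case and -33.6 kcal/mol in the nitro member's; the two differ by 1.5 kcal/mol, with the methylthio member the lower. The methylthio member's reaction energy in a conductor-like polarizable continuum model of acetonitrile amounts to -35.9 kcal/mol, the nitro member's to -34.1 kcal/mol: the methylthio member is lower in reaction energy by 1.8 kcal/mol. The nitro member's reaction energy less the methylthio member's equals the energy of an exchange on paper, in which the nitro member's reaction runs forwards and the methylthio member's backwards. On going from the gas phase to the conductor-like model of acetonitrile the reaction energy of the methylthio member shifts by -0.8 kcal/mol, the one of the nitro member by -0.5 kcal/mol; the difference was +1.5 kcal/mol and becomes +1.8 kcal/mol: a change of 0.3 kcal/mol. For 132 pairs from 150 reactions of the class, one reaction energy shifts by 1.6 kcal/mol and a pair's difference by 0.6 kcal/mol (median sizes); in eight pairs out of ten the difference changes by 1.3 kcal/mol at most; a lower member is named in the gas phase in 92 pairs; in the conductor-like model of acetonitrile that member stays lower in 84, gives way in none, and the call is too close in 8; this pair is part of that count. For a pair of the class that was not counted, estimate the difference in the conductor-like model of acetonitrile by the one in the gas phase; eight times out of ten the two lie within 1.3 kcal/mol; the lower member stays the lower in 84 of 92 pairs that can be ranked; for a single reaction energy the median shift is 1.6 kcal/mol, two times the difference's 0.6 kcal/mol or more; agreement between the two settings is counted; the accuracy of the continuum model is a separate matter. The rule, applied to this pair, misses by 0.3 kcal/mol, within the 1.3 kcal/mol allowed; the methylthio member stays the lower member, in the gas phase and in the conductor-like model of acetonitrile.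

How often such an estimate holds was counted on some computed cases of the class; for further cases it may hold less often.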